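Formyl member: `CC[N:7]=[N+:2]=[N-:3].C[C:4](C=O)=[CH2:8]>>CC[N:7]1[N:2]=[N:3][CH2:8][C@@:4]1(C)C=O`

Methoxymethyl member: `CC[N:7]=[N+:2]=[N-:3].COC[C:4](C)=[CH2:8]>>CC[N:7]1[N:2]=[N:3][CH2:8][C@@:4]1(C)COC`

The two reactions drawn here belong to one class: read from left to right, each is a 1,3-dipolar cycloaddition of an azide to an alkene.

Same in both: the azide is ethyl azide, a chain of three nitrogens, N7, N2 and N3, with the ethyl group on N7. The alkene partner has its double bond between C4 and C8. C8 is a bare methylene end, and C4 carries a methyl group plus one further group. The bond changes are shared as well. Two bonds form: N7-C4 and N3-C8. No atom pair loses its connection in the drawing. C4-C8 drops to a single bond, and N7-N2 drops to a single bond.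

The one change is that further group on C4. In the formyl member it is a formyl group, a carbon double-bonded to oxygen and carrying one hydrogen. In the methoxymethyl member it is a methoxymethyl group, a methylene joined to the oxygen of a methoxy group. Either way the group sits directly on C4, an atom of the new N7-C4 bond, and its own atoms take no part in the bond changes. Each product is a triazoline, a five-membered ring of N7, N2, N3, C8 and C4, with the ethyl group on N7. C4 ends up bonded to N7, C8, the methyl group and the changed group.

No structure is optimised anew for either level: the geometries are those of B3LYP-D3(BJ)/def2-SVP; a barrier means, for both members, the height above the separated molecules; electronic energy and the gas phase apply to every barrier here; two barriers that lie 1.0 kcal/mol or less apart count as too close to call.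

At M06-2X/def2-TZVP the barrier is 19.9 kcal/mol for the formyl member and 21.0 kcal/mol for the methoxymethyl member; the gap is 1.1 kcal/mol, and the lower barrier is the formyl member's.

At ωB97M-V/def2-TZVP one finds a barrier of 17.8 kcal/mol for the formyl member and of 18.3 kcal/mol for the methoxymethyl member; with 0.5 kcal/mol between the two, the barriers are too close to call.

Set against M06-2X/def2-TZVP, ωB97M-V/def2-TZVP moves the formyl member's barrier by -2.1 kcal/mol and the methoxymethyl member's by -2.7 kcal/mol; the methoxymethyl member's barrier less the formyl member's makes a gap of +1.1 kcal/mol before the change and of +0.5 kcal/mol after, a move of 0.6 kcal/mol.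

Over 648 counted pairs, made of 640 reactions of this class, a gap moves by 0.2 kcal/mol in the median where a barrier moves by 2.3 kcal/mol (sizes alone), and by 0.4 kcal/mol or less in eight pairs of ten; where the gap is called at M06-2X/def2-TZVP, in 374 pairs, the order holds at ωB97M-V/def2-TZVP in 353, turns in none and is too close to call in 21; this pair is one of those counted.

With a further pair of the class in view, the gap at ωB97M-V/def2-TZVP is usually found within 0.4 kcal/mol of the gap at M06-2X/def2-TZVP; a barrier by itself moves by 2.3 kcal/mol in the median, at least twice as far as a gap (0.2 kcal/mol); none of these numbers says how accurate either level is.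

For this pair the gap's move is 0.6 kcal/mol: beyond the 0.4 kcal/mol that covers eight cases of ten; the order of the two is called at M06-2X/def2-TZVP and too close to call at ωB97M-V/def2-TZVP.

How often such an estimate holds was counted on some computed cases of the class; for further cases it may hold less often.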